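`Brc1ccc([N+:6]([BH3-:5])=[CH2:9])cc1>>Brc1ccc([N:6]([BH2:5])[CH3:9])cc1`

`COc1ccc([N+:6]([BH3-:5])=[CH2:9])cc1>>COc1ccc([N:6]([BH2:5])[CH3:9])cc1`

Each of the two reactions drawn here, read from left to right, is a hydride shift from boron to carbon in the Lewis adduct of a borane and an imine.

Both reactions share one reacting core. N6 carries a doubly bonded methylene carbon, C9, and a boron atom, B5, which holds three hydrogens, one of them H5. As drawn, N6 bears a formal positive charge and B5 a formal negative charge. In both reactions the H5-C9 bond forms and the B5-H5 bond breaks, while the C9-N6 bond drops to a single bond. C9 thereby ends as a methyl carbon. The one group that is changed is the aryl group on N6, an atom of the C9-N6 bond: it is 4-bromophenyl in the 4-bromophenyl member and 4-methoxyphenyl in the 4-methoxyphenyl member. The two rings differ at a single position, the ring carbon opposite the one bonded to N6, which holds a bromine atom in the 4-bromophenyl member and a methoxy group in the 4-methoxyphenyl member. That substituent lies further off from the reacting atoms. Each product is a neutral molecule with no formal charges, in which N6 is bonded to the aryl ring, to the methyl carbon C9 and to B5, which keeps two hydrogens.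

A gap is called only where it is larger than 1.0 kcal/mol; for either member a barrier is the height above the reactant at its lowest located minimum; the kind of energy and the medium stay the same throughout: electronic energy, in the gas phase; each structure is the one optimised at B3LYP-D3(BJ)/def2-SVP, whatever the level of its energy.

At B3LYP-D3(BJ)/def2-SVP the calculation gives 26.4 kcal/mol for the 4-bromophenyl member and 28.0 kcal/mol for the 4-methoxyphenyl member; between the two lies a gap of 1.6 kcal/mol, the 4-bromophenyl member being the lower.

At ωB97M-V/def2-TZVP the barrier is 26.5 kcal/mol for the 4-bromophenyl member and 27.5 kcal/mol for the 4-methoxyphenyl member: the two lie 1.0 kcal/mol apart, too close to call.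

Between B3LYP-D3(BJ)/def2-SVP and ωB97M-V/def2-TZVP the two barriers move by +0.1 kcal/mol (the 4-bromophenyl member) and -0.5 kcal/mol (the 4-methoxyphenyl member); taken as the 4-methoxyphenyl member's barrier less the 4-bromophenyl member's, the gap is +1.6 kcal/mol at B3LYP-D3(BJ)/def2-SVP and +1.0 kcal/mol at ωB97M-V/def2-TZVP, a move of 0.6 kcal/mol.

Over 130 counted pairs, made of 95 reactions of this class, 0.7 kcal/mol is the median size of a barrier's move and 0.8 kcal/mol that of a gap's; eight of ten gaps move by 1.5 kcal/mol or less; the order that is called at B3LYP-D3(BJ)/def2-SVP, in 83 pairs, stands at ωB97M-V/def2-TZVP in 69, is turned round in none and is too close to call in 14; this pair is one of those counted.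

When a further pair of the class is taken up, the gap at ωB97M-V/def2-TZVP is usually found within 1.5 kcal/mol of the gap at B3LYP-D3(BJ)/def2-SVP; a barrier by itself moves by 0.7 kcal/mol in the median, no further than a gap (0.8 kcal/mol); these numbers are on the change of level alone, not on how true either level is.

For this pair the gap's move is 0.6 kcal/mol: within the 1.5 kcal/mol that covers eight cases of ten; the 4-bromophenyl member has the lower barrier at B3LYP-D3(BJ)/def2-SVP; at ωB97M-V/def2-TZVP the two are too close to call.

How often such an estimate holds was counted on some computed cases of the class; for further cases it may hold less often.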